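The question: what does the step `C[C:8]#[N+:1][C-:2](c1ccc([N+](=O)[O-])cc1)[CH:3]=[CH2:6]>>C[C:8]1=[N:1][C:2](c2ccc([N+](=O)[O-])cc2)=[CH:3][CH2:6]1` do to its bonds, and how high is its barrier?

C8 carries a methyl group and is drawn with a triple bond to N1, which bears the formal positive charge. C2 bears the formal negative charge and carries two groups besides N1: a nitrophenyl group and the vinyl group, whose inner carbon is C3 and whose methylene end is C6. The step drawn here, read from left to right, is a 1,5-electrocyclisation of a C-vinyl nitrile ylide. The product is drawn with a five-membered ring, and the formal charges on N1 and C2 are gone from it. C8 keeps the methyl group and C2 keeps the nitrophenyl group.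

One bond forms: C8-C6 closes the ring. In the same step, C3-C6 drops to a single bond and C2-C3 rises to a double bond, while C8-N1 is drawn double in the product. How far has the new bond come at the transition state, and how far have the other three bonds moved by then?

The optimised saddle point has a C8-C6 distance of 2.41 Å at the transition state, to be read beside a C8-C6 distance of 1.51 Å at the product end of the path. The bond orders are of Wiberg's kind, in the IAO basis and the charges are IAO charges, at B3LYP-D3(BJ)/def2-SVP. The new bond stands at a C8-C6 bond order of 0.30 at the transition state, and C8-C6 has made 25% of its change in bond order. The other three bonds appear there as a C2-C3 bond order of 1.29, a C8-N1 bond order of 1.98 and a C3-C6 bond order of 1.60. Where does this point lie between the two ends? The transition state is early, and the path runs in one stage.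

Do the two carbons of the new bond shift in charge on the way there? C8 has 0.04 e on C8 at the reactant end of the path and 0.10 e on C8 at the transition state. C6 has -0.31 e on C6 at the reactant end of the path and -0.32 e on C6 at the transition state.

How high is the climb to the saddle point? The level is B3LYP-D3(BJ)/def2-TZVP//B3LYP-D3(BJ)/def2-SVP in the gas phase and the energies are given in electronic energy, unless something else is named; a barrier is counted from the reactant at its lowest located minimum. The calculation gives a barrier in electronic energy above the reactant at its lowest located minimum at B3LYP-D3(BJ)/def2-TZVP//B3LYP-D3(BJ)/def2-SVP in the gas phase that comes to 11.1 kcal/mol. Where does the step end? The ring product stands at a -40.9 kcal/mol reaction energy in electronic energy between the separate, relaxed molecules of the two sides at B3LYP-D3(BJ)/def2-TZVP//B3LYP-D3(BJ)/def2-SVP in the gas phase. On the same geometries the more reliable ωB97M-V/def2-TZVP gives this step a reaction energy of -52.0 kcal/mol.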